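How high is the barrier for turning this amide about its central bond? The drawing comes first.

`[O:8]=[C:2](/[CH:3]=[CH:4]/c1cc(c(cc1)O)O)[NH:6][c:1]1ccs[c:7]1C(=O)OC`

The thiophene ring carries a methyl ester on C7 and, on the neighbouring C1, the amide nitrogen N6, which holds H6 and the acyl carbon C2. C2 bears O8 and the vinyl arm C3-C4, and that arm ends in a dihydroxyphenyl ring. The moving part is C2-N6. No bond forms or breaks: this is a turn about the carbon-nitrogen bond of an N-aryl amide. C1 and H6 trade places: C1 is on the side of O8 in the starting form, H6 in the final form. The energies and coordinates are those of OrbMol v2 (a neural network potential).

The forecaster read the barrier as mainly the price of pulling the nitrogen lone pair away from the carbonyl as the acyl group turned. The starting form looked like a deep minimum to the forecaster, with O8 sitting near the thiophene ring hydrogen, H6 held by the ester carbonyl, and the whole system flat and conjugated. The forecaster began from an ordinary secondary amide and then cut the cost, reasoning that the thiophene ring with its ester acceptor already competed for that lone pair and that the vinyl group fed the carbonyl a little. Some cost came back at the saddle point, where the forecaster pictured nitrogen pyramidalising and the hydrogen bond straining. In the final form the forecaster saw the vinyl arm facing the thiophene ring and forcing it out of plane, with O8 near the ester oxygen and the hydrogen bond weakened or lost, and judged this dearer than the usual isomerisation of this kind. The axis, the forecaster reasoned, had to stretch at the saddle point as it turned into something like a single bond.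

Energies are gas-phase electronic energy, counted from the starting form, where nothing else is named. The path climbs to a saddle point 16.6 kcal/mol above the start in electronic energy. The barrier is that of one initial conformer. The guess for the barrier in electronic energy, 15.5 kcal/mol, turned out 1.1 kcal/mol too low. With thermal terms added, the calculation gives 16.3 kcal/mol as the free energy of activation at 298 K (low modes after Grimme). The final form faces a barrier of 10.5 kcal/mol in electronic energy for the way back.

Then the end of the path. The end lies 6.1 kcal/mol above the start in electronic energy. The forecast of 7.0 kcal/mol for the end minus the start in electronic energy proved 0.9 kcal/mol too high. The potential approximates ωB97M-V/def2-TZVPD.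

Now the geometry, starting with the axis. At the top of the barrier C2-N6 is 1.45 Å; it is 1.38 Å in the starting form and 1.39 Å in the final form. On the axis at the saddle point the forecaster said 1.44 Å, which is 0.01 Å too short. C2-C3 is 1.48 Å in the starting form, 1.47 Å at the top of the barrier and 1.48 Å in the final form.

On to the turning itself. At the top of the barrier the dihedral angle O8-C2-N6-H6 comes to 69°; it is about 180° in the starting form and about 15° in the final form. At the top of the barrier the torsion angle O8-C2-N6-C1 comes to -69°; it is about 0° in the starting form and about -165° in the final form. At the top of the barrier C1 and H6 straddle the carbonyl plane and lean toward O8.

The atoms around nitrogen come next. In the starting form the total of the bond angles around N6 is 360°, at the top of the barrier about 345°, in the final form 360°. The departure from flat about C1-N6 reads about 25° at the top of the barrier, against about 0° in the starting form and about 20° in the final form. The departure from flat about C2-C3 goes from about 0° in the starting form to about 0° at the top of the barrier and to about 15° in the final form. Only one of the two ways over the top was calculated.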